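Which groups stand next to the reacting atoms in `C1C[C:3](=[CH2:6])[C:8]1=[CH2:7].CC(=O)OC[CH:5]=[O:9]>>CC(=O)OC[C@@H:5]1[CH2:7][C:8]2=[C:3](CC2)[CH2:6][O:9]1`? On the left, the methylene ends C6 and C7 are bonded to the ring carbons C3 and C8, which are neighbours in a four-membered ring. Also on the left, the aldehyde carbon C5 carries a hydrogen and the acetoxymethyl group, and it is double-bonded to O9.

The step drawn here, read from left to right, is a hetero-Diels-Alder reaction of a diene with a heterodienophile.

Two bonds form, C7-C5 and C6-O9. C8-C3 rises to a double bond, while C7-C8, C3-C6 and C5-O9 each drop to a single bond.

What could be guessed from this alone? The forecaster reasoned that the ring would lock the diene ready to bond at no conformational price. It reasoned that an aldehyde lacking a conjugated acceptor group would be a poor two-atom partner. It expected the ester group to lower the acceptor orbital only mildly. The forecaster reasoned that trading two pi bonds for two sigma bonds would be strongly favourable. It expected the change within the four-membered ring and the new carbon-oxygen bond to eat part of that gain. The forecaster concluded that the step would be clearly downhill without being dramatically exothermic.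

What must be fixed before any number can be trusted? Energies are given in electronic energy at ωB97M-V/def2-TZVP//B3LYP-D3(BJ)/def2-SVP in the gas phase and a barrier is counted from the separated molecules, unless something else is named. The saddle point examined is the endo one, and its reacting atoms form a ring of six. It stands at a barrier of 23.5 kcal/mol above the separated molecules, in electronic energy at ωB97M-V/def2-TZVP//B3LYP-D3(BJ)/def2-SVP in the gas phase. The blind forecast of 27.0 kcal/mol for the barrier in electronic energy above the separated molecules at ωB97M-V/def2-TZVP//B3LYP-D3(BJ)/def2-SVP in the gas phase lies 3.5 kcal/mol over the calculated value.

Does bare electronic energy tell enough? With zero-point energy the figure is a barrier of 25.7 kcal/mol above the separated molecules, in electronic energy with zero-point energy at ωB97M-V/def2-TZVP//B3LYP-D3(BJ)/def2-SVP in the gas phase. Enthalpy has a barrier of 24.9 kcal/mol above the separated molecules, in enthalpy at ωB97M-V/def2-TZVP//B3LYP-D3(BJ)/def2-SVP in the gas phase. With harmonic vibrations, free energy has a barrier of 38.6 kcal/mol above the separated molecules, in free energy (harmonic, 1 atm) at ωB97M-V/def2-TZVP//B3LYP-D3(BJ)/def2-SVP in the gas phase.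

What of the soft vibrations? The treatment of low modes after Grimme places each vibration's entropy between that of a harmonic oscillator and that of a free rotor, closer to the rotor the softer the vibration, while zero-point energy and enthalpy stay harmonic. That treatment gives a barrier of 39.3 kcal/mol above the separated molecules, in free energy (low modes after Grimme, 1 atm) at ωB97M-V/def2-TZVP//B3LYP-D3(BJ)/def2-SVP in the gas phase. The other standard state has a barrier of 36.7 kcal/mol above the separated molecules, in free energy (harmonic, 1 M) at ωB97M-V/def2-TZVP//B3LYP-D3(BJ)/def2-SVP in the gas phase and a barrier of 37.4 kcal/mol above the separated molecules, in free energy (low modes after Grimme, 1 M) at ωB97M-V/def2-TZVP//B3LYP-D3(BJ)/def2-SVP in the gas phase.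

From where should the count start? The complex of the partners offers a barrier of 28.9 kcal/mol above the complex of the two partners, in electronic energy at ωB97M-V/def2-TZVP//B3LYP-D3(BJ)/def2-SVP in the gas phase. In free energy, that zero has a barrier of 32.3 kcal/mol above the complex of the two partners, in free energy (low modes after Grimme, 1 M) at ωB97M-V/def2-TZVP//B3LYP-D3(BJ)/def2-SVP in the gas phase. Counted from the complex of the two partners the barrier in electronic energy at B3LYP-D3(BJ)/def2-SVP in the gas phase is 8.1 kcal/mol higher than counted from the separated molecules. One caution: in a basis of this size each partner borrows the other's basis functions once the two are close, which lowers the complex and the transition state by a few kcal/mol against the separated molecules (basis-set superposition).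

Where does the step lead? The two sides have a reaction energy of -24.2 kcal/mol between the separate, relaxed molecules of the two sides, in electronic energy at ωB97M-V/def2-TZVP//B3LYP-D3(BJ)/def2-SVP in the gas phase. The blind forecast of -21.0 kcal/mol for the reaction energy in electronic energy between the separate, relaxed molecules of the two sides at ωB97M-V/def2-TZVP//B3LYP-D3(BJ)/def2-SVP in the gas phase lies 3.2 kcal/mol over the calculated value. The path has a reaction energy of -17.9 kcal/mol between the minima at the two ends of the path, in electronic energy at ωB97M-V/def2-TZVP//B3LYP-D3(BJ)/def2-SVP in the gas phase. The same ends have a reaction energy of -14.8 kcal/mol between the minima at the two ends of the path, in electronic energy at B3LYP-D3(BJ)/def2-SVP in the gas phase.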